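`Fc1c(F)c(F)c([N:8]=[N+:4]=[N-:9])c(F)c1F.C[C:2]([N+](=O)[O-])=[CH2:7]>>C[C@@:2]1([N+](=O)[O-])[N:8](c2c(F)c(F)c(F)c(F)c2F)[N:4]=[N:9][CH2:7]1`

`C[N:8]=[N+:4]=[N-:9].C[C:2]([N+](=O)[O-])=[CH2:7]>>C[N:8]1[N:4]=[N:9][CH2:7][C@:2]1(C)[N+](=O)[O-]`

Taken from left to right as drawn, each of the two reactions is a 1,3-dipolar cycloaddition of an azide to an alkene.

The single change between the two structures is the group on N8: pentafluorophenyl in the pentafluorophenyl member, methyl in the methyl member. The pentafluorophenyl group is a six-membered carbon ring with fluorine on five of its carbons, bonded to N8 through the sixth; the methyl group is one carbon with three hydrogens. On the left-hand side of each reaction stand two molecules: an azide, its nitrogen chain running N8, N4, N9, and an alkene whose C2 carries a nitro group and a methyl group and whose C7 is a methylene end. On the right-hand side stands one molecule, with a five-membered ring of N8, N4, N9, C7 and C2. That ring contains two bonds absent from the left-hand side, N8-C2 and N9-C7. No bond between these ring atoms is lost outright: C2-C7 drops to a single bond, and N8-N4 drops to a single bond. The formal charges on N4 and N9 are gone on the right-hand side, and C2 is now a stereocentre with four different neighbours. The changed group sits directly on an atom whose bonds change, on both sides of the reaction: on the left-hand side on N8, the end of the azide chain, and on the right-hand side on N8 as a ring atom, bonded to C2 and N4.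

Lower means more negative or less positive, and a lower member is named only where the two differ by more than 1.0 kcal/mol; reactants and products keep the structures optimised at B3LYP-D3(BJ)/def2-SVP, where their harmonic frequencies are computed as well; only the kind of energy changes; level and medium stay B3LYP-D3(BJ)/def2-SVP and the gas phase; both reaction energies are defined alike: the difference between the separate, relaxed molecules of the two sides, with the left-hand side subtracted; zero-point correction means adding, for each molecule, the energy that its harmonic vibrations keep at absolute zero. In electronic energy the pentafluorophenyl member shows a reaction energy of -27.4 kcal/mol, the methyl member one of -29.8 kcal/mol; the two differ by 2.4 kcal/mol, with the methyl member the lower. In the zero-point-corrected energy the reaction energy of the pentafluorophenyl member is -23.9 kcal/mol and that of the methyl member -26.0 kcal/mol; the two differ by 2.1 kcal/mol, with the methyl member the lower. Run the methyl member's reaction forwards and the pentafluorophenyl member's backwards, on paper: the energy of that exchange is the methyl member's reaction energy less the pentafluorophenyl member's. Between electronic energy and the zero-point-corrected energy the shifts in reaction energy are +3.5 kcal/mol for the pentafluorophenyl member, +3.8 kcal/mol for the methyl member: the difference goes from -2.4 kcal/mol to -2.1 kcal/mol, a change of 0.3 kcal/mol. Within the class (837 counted pairs from 758 reactions), signs aside, the median is 4.0 kcal/mol for a reaction energy's shift and 0.2 kcal/mol for a difference's change, and 0.4 kcal/mol bounds the change in eight pairs out of ten; 574 pairs can be ranked in electronic energy, and in the zero-point-corrected energy the ranking is unchanged in 556, reversed in none and lost, as too close, in 18; the pairs counted for the class include this pair. If a pair is a new one of this class, estimate the difference in the zero-point-corrected energy by the one in electronic energy; eight times out of ten the two lie within 0.4 kcal/mol; of the 574 ranked pairs the ranking survives in 556; for a single reaction energy the median shift is 4.0 kcal/mol: at least twice a difference's 0.2 kcal/mol; what is measured is the change of the kind of energy, not the error of the harmonic treatment. For this pair the rule is off by 0.3 kcal/mol, a miss within the 0.4 kcal/mol that covers eight pairs in ten; and the methyl member keeps the lower reaction energy from electronic energy to the zero-point-corrected energy.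

How often such an estimate holds was counted on some computed cases of the class; for further cases it may hold less often.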